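`N[C:7]1=[N:3][C:5](=O)[C:9]1(O)O`

One bond has to break, C9-C5, and no new bond has to form. In the reactant `N[C:7]1=[N:3][C:5](=O)[C:9]1(O)O` the atoms C7, N3, C5 and C9 make up a four-membered ring. C7 bears an amino group, C5 a carbonyl oxygen, and C9 two hydroxyl groups. In the product `N[C:7]([N+:3]#[C:5][O-])=[C:9](O)O` the ring is open. C5 remains attached to N3 alone and to its oxygen, while C7 keeps both N3 and C9. As drawn, C5-N3 rises to a triple bond, C9-C7 rises to a double bond, and C7-N3 drops to a single bond, as does the bond from C5 to its oxygen. At the saddle point the reacting atoms form a ring of four atoms.

What has to be known before any height can be quoted? The convention of the energies comes before everything else: unless something else is named, an energy here is an electronic energy at B3LYP-D3(BJ)/def2-SVP in the gas phase, and a barrier is counted from the minimum at the reactant end of the path. The saddle point and the minima on both sides of it were optimised at that level, and every other level is a single point on those structures.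

How high is the barrier where the geometries were found? For the ring opening the calculation finds a 25.3 kcal/mol barrier in electronic energy above the minimum at the reactant end of the path at B3LYP-D3(BJ)/def2-SVP in the gas phase. What does the dispersion term contribute to that figure? Here, at B3LYP-D3(BJ)/def2-SVP, in electronic energy, the D3(BJ) dispersion term moves the barrier, counted from the minimum at the reactant end of the path, by 0.5 kcal/mol, which counts as about the same.

What do the other levels give on the same structures? Across all of them, the barrier in electronic energy above the minimum at the reactant end of the path in the gas phase, always with the saddle point and the minima on both sides as optimised at B3LYP-D3(BJ)/def2-SVP, comes to 25.3 kcal/mol at B3LYP-D3(BJ)/def2-SVP, 25.8 kcal/mol at B3LYP/def2-SVP, 29.9 kcal/mol at M06-2X/def2-TZVP and 31.0 kcal/mol at ωB97M-V/def2-TZVP.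

Where does the product end lie against the reactant end? The geometry's own level yields a reaction energy in electronic energy between the minima at the two ends of the path at B3LYP-D3(BJ)/def2-SVP in the gas phase that comes to -7.7 kcal/mol. With the dispersion term left out there is a reaction energy in electronic energy between the minima at the two ends of the path at B3LYP/def2-SVP//B3LYP-D3(BJ)/def2-SVP in the gas phase that comes to -7.5 kcal/mol. The next level has a reaction energy in electronic energy between the minima at the two ends of the path at M06-2X/def2-TZVP//B3LYP-D3(BJ)/def2-SVP in the gas phase that comes to -4.4 kcal/mol. The remaining one returns a reaction energy in electronic energy between the minima at the two ends of the path at ωB97M-V/def2-TZVP//B3LYP-D3(BJ)/def2-SVP in the gas phase that comes to -0.2 kcal/mol.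

How large is each shift of the barrier against the geometry's own level? Set against B3LYP-D3(BJ)/def2-SVP, M06-2X/def2-TZVP//B3LYP-D3(BJ)/def2-SVP raises the barrier, counted from the minimum at the reactant end of the path, by 4.5 kcal/mol, both in electronic energy in the gas phase. Set against B3LYP-D3(BJ)/def2-SVP, ωB97M-V/def2-TZVP//B3LYP-D3(BJ)/def2-SVP raises the barrier, counted from the minimum at the reactant end of the path, by 5.7 kcal/mol, both in electronic energy in the gas phase.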